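Can you take me through this step, atom by atom, starting from the structures?

Gladly: begin with the groups that sit on the reacting atoms, as drawn here: `CC(=O)[N-:6][N+:7](C)=[CH2:4].CO[C:1]#[CH:8]>>CO[C:1]1=[CH:8][CH2:4][N:7](C)[N:6]1C(C)=O`. As drawn, from left to right, this step is a 1,3-dipolar cycloaddition of an azomethine imine to an alkyne.

In the azomethine imine, N6 carries the negative charge and an acetyl group. Its neighbour N7 carries the positive charge and a methyl group, and N7 is doubly bonded to C4, a methylene end with two hydrogens. The alkyne has a methoxy group on C1 and one hydrogen on C8, and these two carbons are joined by a triple bond.

The product is one neutral molecule with a five-membered ring. Two bonds form: C4-C8 joins the methylene end to the hydrogen-bearing alkyne carbon, and N6-C1 joins the acetyl-bearing nitrogen to the methoxy-bearing carbon. No link between atoms is gone on the product side. C4-N7 drops to a single bond, and C8-C1, triple in the alkyne, is a double bond in the ring. N6 and N7 bear no formal charge in the product. C1 now has the methoxy group, N6 and C8 as its neighbours, while C8 has C1, C4 and its hydrogen.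

Both levels are run on one set of geometries, from B3LYP-D3(BJ)/def2-SVP; the energies are electronic, in the gas phase; a reaction energy is the difference between the separate, relaxed molecules of the two sides. This step's reaction energy reads -66.6 kcal/mol at M06-2X/def2-TZVP and -70.4 kcal/mol at ωB97M-V/def2-TZVP; the shift is -3.8 kcal/mol. Within the class, over 137 counted steps, the shift has its median at -3.2 kcal/mol; -4.0 kcal/mol to -2.5 kcal/mol holds eight of ten; among those counted, this step lies inside that span. As to a further step of the class, the reaction energy at ωB97M-V/def2-TZVP is estimated as the one at M06-2X/def2-TZVP less 3.2 kcal/mol, allowing 0.8 kcal/mol, as far as that span reaches from the median; such a margin covers the move from one level to the other and says nothing of the error left at the second. This step by the rule: -66.6 kcal/mol less 3.2 kcal/mol comes to -69.8 kcal/mol; the value computed at ωB97M-V/def2-TZVP is -70.4 kcal/mol, 0.6 kcal/mol away, inside the margin.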